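`[CH2:7]=[CH:6][CH:4]=[CH2:1].Fc1c(F)c(F)c(C[CH:2]=[O:9])c(F)c1F`

Look at what sits on the reacting atoms. C2 is an aldehyde carbon: it carries one hydrogen, its double bond to O9, and a methylene that leads to a pentafluorophenyl ring. The other partner is a chain of four carbons, C7, C6, C4 and C1, with only hydrogens on it and methylene ends at C7 and C1. Here is the step: `[CH2:7]=[CH:6][CH:4]=[CH2:1].Fc1c(F)c(F)c(C[CH:2]=[O:9])c(F)c1F>>Fc1c(F)c(F)c(C[C@@H:2]2[CH2:7][CH:6]=[CH:4][CH2:1][O:9]2)c(F)c1F`.

The step drawn here, read from left to right, is a hetero-Diels-Alder reaction of a diene with a heterodienophile.

Which bonds must change? C7-C2 and C1-O9 form, so a ring of six atoms closes. C2-O9 drops to a single bond, C6-C4 rises to a double bond, and C7-C6 and C4-C1 drop to single bonds. The path you are looking at is the endo one.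

What barrier would you expect from the structures? The forecaster thought an aldehyde a poor partner for an unactivated diene. The forecaster reasoned that the fluorines should withdraw electron density through the methylene and help the carbonyl slightly. The forecaster expected weak activation since no conjugating acceptor sat directly on the carbonyl. One would then expect a barrier above that of an activated partner.

And the energy of the whole step? The forecaster reasoned that trading two pi bonds for two sigma bonds should pay off clearly. It expected less gain than in an all-carbon cycloaddition since the carbonyl pi bond was thought strong.

Now fix the yardstick: the level is ωB97M-V/def2-TZVP//B3LYP-D3(BJ)/def2-SVP in the gas phase, the energies are given in electronic energy and a barrier is counted from the separated molecules, unless something else is named.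

How high is the saddle point? The calculation gives a barrier of 24.1 kcal/mol in electronic energy above the separated molecules at ωB97M-V/def2-TZVP//B3LYP-D3(BJ)/def2-SVP in the gas phase. The blind forecast of 29.0 kcal/mol for the barrier in electronic energy above the separated molecules at ωB97M-V/def2-TZVP//B3LYP-D3(BJ)/def2-SVP in the gas phase lies 4.9 kcal/mol over the calculated value.

Now walk through the kinds of energy. Next in line comes a barrier of 26.8 kcal/mol in electronic energy with zero-point energy above the separated molecules at ωB97M-V/def2-TZVP//B3LYP-D3(BJ)/def2-SVP in the gas phase. The following stop is a barrier of 25.5 kcal/mol in enthalpy above the separated molecules at ωB97M-V/def2-TZVP//B3LYP-D3(BJ)/def2-SVP in the gas phase.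

What is the free energy of activation? It is the height of the saddle point over the starting state once thermal motion and entropy are counted in.

Its plain form is a barrier of 40.5 kcal/mol in free energy (harmonic, 1 atm) above the separated molecules at ωB97M-V/def2-TZVP//B3LYP-D3(BJ)/def2-SVP in the gas phase. What about the low modes? Their treatment brings you to a barrier of 40.9 kcal/mol in free energy (low modes after Grimme, 1 atm) above the separated molecules at ωB97M-V/def2-TZVP//B3LYP-D3(BJ)/def2-SVP in the gas phase. And the standard state? The harmonic treatment then shows a barrier of 38.6 kcal/mol in free energy (harmonic, 1 M) above the separated molecules at ωB97M-V/def2-TZVP//B3LYP-D3(BJ)/def2-SVP in the gas phase. The treatment of the low modes shows a barrier of 39.0 kcal/mol in free energy (low modes after Grimme, 1 M) above the separated molecules at ωB97M-V/def2-TZVP//B3LYP-D3(BJ)/def2-SVP in the gas phase.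

From where do you count? Now start from the complex of the two partners, and you find a barrier of 27.7 kcal/mol in electronic energy above the complex of the two partners at ωB97M-V/def2-TZVP//B3LYP-D3(BJ)/def2-SVP in the gas phase. The same zero carries a barrier of 32.2 kcal/mol in free energy (low modes after Grimme, 1 atm) above the complex of the two partners at ωB97M-V/def2-TZVP//B3LYP-D3(BJ)/def2-SVP in the gas phase.

How far apart do the two zeros lie? Counted from the complex of the two partners the barrier in electronic energy at B3LYP-D3(BJ)/def2-SVP in the gas phase is 6.3 kcal/mol higher than counted from the separated molecules. The depth of the complex is no sharp number here: in a double-zeta basis close partners borrow each other's basis functions, and that lowers both the complex and the transition state by a few kcal/mol against the separated molecules.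

Where does the step lead? The blind forecast of -20.0 kcal/mol for the reaction energy in electronic energy between the separate, relaxed molecules of the two sides at ωB97M-V/def2-TZVP//B3LYP-D3(BJ)/def2-SVP in the gas phase lies 9.1 kcal/mol over the calculated value. The step has a -29.1 kcal/mol reaction energy in electronic energy between the separate, relaxed molecules of the two sides at ωB97M-V/def2-TZVP//B3LYP-D3(BJ)/def2-SVP in the gas phase. The path shows a -21.6 kcal/mol reaction energy in electronic energy between the minima at the two ends of the path at ωB97M-V/def2-TZVP//B3LYP-D3(BJ)/def2-SVP in the gas phase. It also shows a -20.3 kcal/mol reaction energy in electronic energy between the minima at the two ends of the path at B3LYP-D3(BJ)/def2-SVP in the gas phase.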